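`Cl[C@H:3]1[CH2:11][C@H:5]2[CH:9]=[CH:2][C@@H:4]1[CH:1]=[CH:8]2>>Cl[CH:3]=[CH2:11].[cH:5]1[cH:9][cH:2][cH:4][cH:1][cH:8]1`

`C[C@@H:3]1[CH2:11][C@@H:5]2[CH:9]=[CH:2][C@H:4]1[CH:1]=[CH:8]2>>C[CH:3]=[CH2:11].[cH:5]1[cH:9][cH:2][cH:4][cH:1][cH:8]1`

Each of the two reactions drawn here, read from left to right, is a retro-Diels-Alder loss of an alkene from a bicyclooctadiene to an arene.

One group is changed between the two structures: the chloro member carries a chlorine atom on C3, and the methyl member carries a methyl group on that same atom. Each molecule is a ring of the atoms C5, C9, C2, C4, C1 and C8, with double bonds at C9-C2 and C1-C8. The link C3-C11 bridges this ring, with C3 bonded to C4 and C11 bonded to C5. In both reactions C5-C11 and C4-C3 break, and no bond forms between atoms that were apart. C3-C11 rises to a double bond, and that link leaves as an alkene. The changed group sits directly on a reacting atom: C3 loses its bond to C4 and keeps the group. The ring remains as benzene in both reactions. The other product is chloroethene for the chloro member and propene for the methyl member.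

The two barriers have the same kind of zero: the reactant at its lowest located minimum; a gap is called only where it is larger than 1.0 kcal/mol; all barriers here are electronic energies in the gas phase; no structure is optimised anew for either level: the geometries are those of B3LYP-D3(BJ)/def2-SVP. The barriers at B3LYP/def2-SVP are 31.6 kcal/mol for the chloro member and 29.5 kcal/mol for the methyl member: the two lie 2.1 kcal/mol apart, and the methyl member has the lower barrier. At B3LYP-D3(BJ)/def2-SVP the calculation gives 30.7 kcal/mol for the chloro member and 28.5 kcal/mol for the methyl member: the methyl member has the lower barrier, by 2.2 kcal/mol. Set against B3LYP/def2-SVP, B3LYP-D3(BJ)/def2-SVP moves the chloro member's barrier by -0.9 kcal/mol and the methyl member's by -1.0 kcal/mol; the gap between the two, counted as the methyl member's barrier less the chloro member's, changes from -2.1 kcal/mol to -2.2 kcal/mol, by 0.1 kcal/mol. With 86 pairs of 83 reactions of this class counted, 1.1 kcal/mol is the median size of a barrier's move and 0.1 kcal/mol that of a gap's; eight of ten gaps move by 0.3 kcal/mol or less; 36 of the pairs have a gap that is called at B3LYP/def2-SVP: at B3LYP-D3(BJ)/def2-SVP the order is kept in 35 of these, turned round in none and too close to call in 1; this pair is among those counted. Should a further pair of this class come up, take the gap at B3LYP/def2-SVP as the estimate of the gap at B3LYP-D3(BJ)/def2-SVP, usually to within 0.3 kcal/mol; a barrier by itself moves by 1.1 kcal/mol in the median, at least twice as far as a gap (0.1 kcal/mol); these numbers are on the change of level alone, not on how true either level is. Worked on this pair: a move of 0.1 kcal/mol, within the allowance of 0.3 kcal/mol; the methyl member has the lower barrier at B3LYP/def2-SVP and at B3LYP-D3(BJ)/def2-SVP alike: the order holds.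

How often such an estimate holds was counted on some computed cases of the class; for further cases it may hold less often.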